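`COC(=O)[C:9]1=[C:6](c2cccc(C#N)c2)[C@@H:2]2O[C@H:5]1[CH:7]=[CH:3]2`

What becomes of C2-C6 and C5-C9, and of the bonds around them, in `COC(=O)[C:9]1=[C:6](c2cccc(C#N)c2)[C@@H:2]2O[C@H:5]1[CH:7]=[CH:3]2>>COC(=O)[C:9]#[C:6]c1cccc(C#N)c1.o1[cH:2][cH:3][cH:7][cH:5]1`? As drawn, from left to right, this step is a retro-Diels-Alder loss of an alkyne from a 7-oxanorbornadiene to a furan. C2-C6 breaks and C5-C9 breaks, and the step makes no bond between atoms that were unbonded on the left. The left side is one molecule, a bicyclic ether with C2 and C5 as its bridgehead carbons. Three bridges link these two atoms: a single oxygen, the pair C3 and C7, and the pair C6 and C9. Each bridgehead carries one hydrogen. C3 and C7 each carry one hydrogen and share a double bond, and C6 and C9 share the other double bond of the bicyclic core. C6 carries a benzene ring with a cyano group meta to the point of attachment, and C9 carries the methyl ester group. The bonds that break therefore join C2 to the aryl-bearing carbon and C5 to the ester-bearing carbon. The right side is two separate molecules. One is furan, a five-membered ring with one oxygen. In this ring C2-C3 rises to a double bond, C7-C5 rises to a double bond, and C3-C7 drops to a single bond. The other is the alkyne, in which C9-C6 is drawn as a triple bond, and neither of these two carbons bears hydrogen. The two levels differ in how the energy is computed, not in the structures: the geometries are those of B3LYP-D3(BJ)/def2-SVP; the comparison is of electronic energies in the gas phase; each reaction energy is taken between the separate, relaxed molecules of the two sides. The reaction energy of this step is 19.3 kcal/mol at B3LYP-D3(BJ)/def2-SVP, 13.3 kcal/mol at B3LYP-D3(BJ)/def2-TZVP; that is a shift of -6.0 kcal/mol. For this class (242 counted steps), the shift has its median at -4.5 kcal/mol; -6.1 kcal/mol to -3.8 kcal/mol holds eight of ten; this step is among those counted and lies inside that span. Given a further step of the class, the class's rule gives that step's reaction energy at B3LYP-D3(BJ)/def2-TZVP as the one at B3LYP-D3(BJ)/def2-SVP less 4.5 kcal/mol, with a margin of 1.6 kcal/mol, that span's farthest reach from its median; it is the shift's spread that the margin measures: how near either level comes to the true value is another matter. Worked on this step, 19.3 kcal/mol less 4.5 kcal/mol makes 14.8 kcal/mol, against 13.3 kcal/mol at B3LYP-D3(BJ)/def2-TZVP, a gap of 1.5 kcal/mol, inside the margin. This step's reaction energy is better taken from ωB97M-V/def2-TZVP, which on the same geometries gives +20.4 kcal/mol.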